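Notes to self, starting at the reactant end of the path, where no bond has begun to change: `[CH2:7]=[N+:9]=[N-:5].CN(c1ccccc1)[C:2]#[N:3]>>CN(c1ccccc1)[C:2]1=[N:3][N:5]=[N:9][CH2:7]1`. The two partners are `C=[N+]=[N-]`, the diazo compound, and `CN(C#N)c1ccccc1`, the nitrile. The step drawn here, read from left to right, is a 1,3-dipolar cycloaddition of a diazo compound to a nitrile.

At this end the two molecules are still separate, each with its own bonding. In the diazo compound the chain runs C7, N9, N5. C7 is a methylene end carrying two hydrogens and double-bonded to N9. N9 carries the formal positive charge and N5, the terminal atom, the formal negative charge; neither nitrogen bears a substituent. In the nitrile, C2 is triple-bonded to N3. N3 is the terminal atom and bears nothing else. C2 bears the one substituent at the reacting atoms: an amino nitrogen, itself carrying a methyl group and a phenyl ring. So the cyano carbon sits directly on that nitrogen, and the phenyl ring is one atom removed from C2. C7 and C2 are the two carbons that meet; N5 and N3 are the two nitrogens that meet.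

Now the bookkeeping, reading across the arrow. Two bonds form: C7-C2, joining the methylene carbon to the cyano carbon, and N5-N3, joining the terminal nitrogens of the two partners. No bond breaks as drawn. C7-N9 drops to a single bond. C2-N3 goes from the triple bond of the nitrile to a double bond. The formal charges on N9 and N5 are gone from the drawing on the product side.

The product is one molecule with a five-membered ring, running C2, N3, N5, N9, C7 and back to C2. It holds two double bonds, C2-N3 and N9-N5, and C7 is the ring's methylene carbon, still with its two hydrogens. C2 keeps the amino nitrogen outside the ring, with its methyl group and phenyl ring.

Between the two ends lies the saddle point of this step, where the reacting atoms C7, C2, N3, N5 and N9 form a ring of five atoms. How far have C7-C2 and N5-N3 come at that point?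

At B3LYP-D3(BJ)/def2-SVP in the gas phase: electronic energies, counted from the complex of the two partners; a bond's progress is the share made of its change in Wiberg bond order between the path's two ends. The barrier comes to 26.1 kcal/mol, the reaction energy to -14.5 kcal/mol. The saddle point in numbers: C7-C2 2.04 Å (bond order 0.42) and N5-N3 2.34 Å (bond order 0.26). There the two forming bonds have come 32% of their way on the mean; in its class, 53 steps computed alike, the median is 33% and eight of ten lie between 28% and 37%: this step lies inside that span. These steps split at their median reaction energy, -10.0 kcal/mol: the more downhill half has its saddle points at a median of 31%, the other half at 36%: in this class the bonds have come less far at the saddle points of the more downhill steps; this step is of the more downhill half. Three classes, computed alike and ordered by their median reaction energies, each with that median and, behind it, the median of how far the bonds have come at its saddle points: 54 steps of the kind a 1,3-dipolar cycloaddition of a nitrile imine to a carbonyl group: -42.9 kcal/mol, 26%; 165 steps of the kind a [3,3]-sigmatropic rearrangement of an allylic cyanate or thiocyanate to an isocyanate or isothiocyanate: -29.7 kcal/mol, 38%; this step's own class, 53 steps: -10.0 kcal/mol, 33%. In 55 of every 100 steps of this step's class the bond that stands in C7-C2's place is further along at the saddle point than the one in N5-N3's, in 0 the other way round; in 45 the two are level or no call can be made; for this step no call can be made. On a next step of this step's class allow for 5 points to either side of the class's median: eight of ten or more of its steps lie within that; less far the more downhill that next step is.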